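`C[N+:4]([B-:1](F)(F)[CH2:6][C:9](c1ccccc1F)=[CH2:7])=[CH2:3]`

Two bonds to track: C7-C3 has to form and C6-B1 has to break, as drawn in `C[N+:4]([B-:1](F)(F)[CH2:6][C:9](c1ccccc1F)=[CH2:7])=[CH2:3]>>C[N:4]([B:1](F)F)[CH2:3][CH2:7][C:9](c1ccccc1F)=[CH2:6]`. On the left, B1 carries two fluorines, N4 and the methylene carbon C6. N4 carries a methyl group and is doubly bonded to C3, with a formal plus on N4 and a formal minus on B1. C6 is attached to C9, which bears the fluorinated aryl ring and is doubly bonded to the terminal carbon C7. Walk round the atoms: C3, N4, B1, C6, C9, C7, and the new bond from C7 to C3 closes the loop, so the reacting atoms make a ring of six. On the right, C9-C6 rises to a double bond, while C7-C9 and N4-C3 each drop to a single bond. B1 now holds just N4 and its two fluorines, and both formal charges are gone.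

The step drawn here, read from left to right, is a transfer of the allyl group from boron to the imine carbon within the adduct of an allylborane with an imine, over a ring of six, giving an aminoborane.

What is open? How high does the saddle point stand above the reactant? How far does that height move when the energy is taken by other methods on the same geometries? What does a continuum medium do to it? And where does the step end?

Note to self: one saddle point can carry several barrier numbers, all correct, so each number needs its label. Convention for these notes: what follows is electronic energy at ωB97M-V/def2-TZVP on geometries from B3LYP-D3(BJ)/def2-SVP in the gas phase, with each barrier counted from the reactant at its lowest located minimum, wherever nothing else is named.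

The saddle point, its ring of six atoms lying as a boat, comes with a 16.9 kcal/mol barrier in electronic energy above the reactant at its lowest located minimum at ωB97M-V/def2-TZVP//B3LYP-D3(BJ)/def2-SVP in the gas phase.

Now the same geometries with other levels of theory, side by side. The barrier in electronic energy above the reactant at its lowest located minimum in the gas phase, always with the saddle point and the minima on both sides as optimised at B3LYP-D3(BJ)/def2-SVP, comes to 12.4 kcal/mol at B3LYP-D3(BJ)/def2-SVP, 12.3 kcal/mol at B3LYP/6-31G(d), 11.1 kcal/mol at PBE0-D3(BJ)/def2-TZVP, 17.0 kcal/mol at ωB97X-D/6-311+G(d,p) and 16.9 kcal/mol at ωB97M-V/def2-TZVP.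

Next, each one against the level that supplied the geometries.

With B3LYP-D3(BJ)/def2-SVP as the reference, B3LYP/6-31G(d)//B3LYP-D3(BJ)/def2-SVP moves the barrier, counted from the reactant at its lowest located minimum, by no more than 0.1 kcal/mol, in electronic energy in the gas phase: the two values count as about the same.

For the second comparison, with B3LYP-D3(BJ)/def2-SVP as the reference, PBE0-D3(BJ)/def2-TZVP//B3LYP-D3(BJ)/def2-SVP gives a barrier, counted from the reactant at its lowest located minimum, that is 1.3 kcal/mol lower, in electronic energy in the gas phase.

For the third, with B3LYP-D3(BJ)/def2-SVP as the reference, ωB97X-D/6-311+G(d,p)//B3LYP-D3(BJ)/def2-SVP gives a barrier, counted from the reactant at its lowest located minimum, that is 4.6 kcal/mol higher, in electronic energy in the gas phase.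

Last of the variations, the medium: two solvents, each with two continuum models. For the first solvent, at B3LYP-D3(BJ)/def2-SVP, in electronic energy, a conductor-like polarizable continuum model of acetonitrile in place of the gas phase raises the barrier, counted from the reactant at its lowest located minimum, by 2.9 kcal/mol.

Its second model goes in the notes too: at B3LYP-D3(BJ)/def2-SVP, in electronic energy, the SMD (solvation model based on density) continuum model of acetonitrile in place of the gas phase raises the barrier, counted from the reactant at its lowest located minimum, by 3.1 kcal/mol.

On to the other solvent: at B3LYP-D3(BJ)/def2-SVP, in electronic energy, a conductor-like polarizable continuum model of toluene in place of the gas phase raises the barrier, counted from the reactant at its lowest located minimum, by 1.6 kcal/mol.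

Its second model completes the set: at B3LYP-D3(BJ)/def2-SVP, in electronic energy, the SMD (solvation model based on density) continuum model of toluene in place of the gas phase raises the barrier, counted from the reactant at its lowest located minimum, by 1.3 kcal/mol.

Where does the step lead?

The path shows a reaction energy that comes to -20.3 kcal/mol in electronic energy between the minima at the two ends of the path at B3LYP-D3(BJ)/def2-SVP in the gas phase.

The step has a reaction energy that comes to -20.2 kcal/mol in electronic energy between the minima at the two ends of the path at ωB97M-V/def2-TZVP//B3LYP-D3(BJ)/def2-SVP in the gas phase.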